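`CC(=O)[C:3]#[N+:5][O-:7].CC[C:6](C(F)F)=[O:8]`

Which number is "the barrier" of this step, when I see several quoted for one saddle point?

Let us start with the ring of five atoms in which the bonds change, C3, N5, O7, C6 and O8, as they stand in the drawn reaction: `CC(=O)[C:3]#[N+:5][O-:7].CC[C:6](C(F)F)=[O:8]>>CC[C@@:6]1(C(F)F)[O:7][N:5]=[C:3](C(C)=O)[O:8]1`. As drawn, from left to right, this step is a 1,3-dipolar cycloaddition of a nitrile oxide to a carbonyl group. On the left, C3 carries the acetyl group and is drawn triply bonded to N5, which bears O7. In the partner, C6 carries an ethyl group and a difluoromethyl group and is drawn doubly bonded to O8. Two bonds form, C3-O8 and O7-C6, and the ring closes. O8-C6 drops to a single bond, and C3-N5 is drawn double on the right.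

Now the questions. How high does the saddle point on the way to that ring stand? Does that height stay put when the kind of energy is changed, and which way does each change go? And where does the step end?

We need one convention to begin with: here the level is ωB97M-V/def2-TZVP//B3LYP-D3(BJ)/def2-SVP in the gas phase, energies are told in electronic energy and a barrier is measured from the separated molecules, save where something else is named. On that convention the step has a 9.8 kcal/mol barrier above the separated molecules, in electronic energy at ωB97M-V/def2-TZVP//B3LYP-D3(BJ)/def2-SVP in the gas phase. Each number from here on is a correct answer for one kind of energy, so read the words behind it with care.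

Next in line stands a 10.6 kcal/mol barrier above the separated molecules, in electronic energy with zero-point energy at ωB97M-V/def2-TZVP//B3LYP-D3(BJ)/def2-SVP in the gas phase. Written as a shift, going from electronic energy to electronic energy with zero-point energy at B3LYP-D3(BJ)/def2-SVP in the gas phase moves the barrier, counted from the separated molecules, by 0.8 kcal/mol: the two values count as about the same. Enthalpy is the following kind, and here the step shows a 10.0 kcal/mol barrier above the separated molecules, in enthalpy at ωB97M-V/def2-TZVP//B3LYP-D3(BJ)/def2-SVP in the gas phase. As a shift, going from electronic energy to enthalpy at B3LYP-D3(BJ)/def2-SVP in the gas phase moves the barrier, counted from the separated molecules, by 0.2 kcal/mol: the two values count as about the same.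

Free energy comes after that, and it brings a 24.4 kcal/mol barrier above the separated molecules, in free energy (harmonic, 1 atm) at ωB97M-V/def2-TZVP//B3LYP-D3(BJ)/def2-SVP in the gas phase. Told as a shift once again, going from electronic energy to free energy (harmonic, 1 atm) at B3LYP-D3(BJ)/def2-SVP in the gas phase raises the barrier, counted from the separated molecules, by 14.6 kcal/mol. The low modes are the next thing to treat, and the step then has a 24.7 kcal/mol barrier above the separated molecules, in free energy (low modes after Grimme, 1 atm) at ωB97M-V/def2-TZVP//B3LYP-D3(BJ)/def2-SVP in the gas phase.

One term remains. A free energy for dissolved species refers to a standard state, the fixed concentration at which each molecule is counted. With that standard state, the harmonic treatment gives a 22.5 kcal/mol barrier above the separated molecules, in free energy (harmonic, 1 M) at ωB97M-V/def2-TZVP//B3LYP-D3(BJ)/def2-SVP in the gas phase. The treatment of the low modes on the same footing gives a 22.8 kcal/mol barrier above the separated molecules, in free energy (low modes after Grimme, 1 M) at ωB97M-V/def2-TZVP//B3LYP-D3(BJ)/def2-SVP in the gas phase.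

That leaves the place where the step leads. The ring closure has a reaction energy that comes to -23.7 kcal/mol between the minima at the two ends of the path, in electronic energy at B3LYP-D3(BJ)/def2-SVP in the gas phase. The step ends with a reaction energy that comes to -32.2 kcal/mol between the minima at the two ends of the path, in electronic energy at ωB97M-V/def2-TZVP//B3LYP-D3(BJ)/def2-SVP in the gas phase.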